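Change one group on a ring, and what exactly changes at the transition state? To ask that properly, start from what is drawn. The methyl member is `C[C:5]1=[CH:9][CH:1]=[CH:7]C1.CCC[CH:4]=[O:6]>>CCC[C@@H:4]1[C@H:7]2C[C@:5](C)([CH:9]=[CH:1]2)[O:6]1`. The methoxy member starts from `CO[C:5]1=[CH:9][CH:1]=[CH:7]C1` and the same aldehyde and ends at `CCC[C@@H:4]1[O:6][C@:5]2(OC)[CH:9]=[CH:1][C@H:7]1C2`, with the atom labels carried over. Each diene is a five-membered ring whose carbons C5, C9, C1 and C7 stand in a row, with C9-C5 and C7-C1 drawn double and C1-C9 drawn single. Two bonds form: C7-C4 joins the aldehyde carbon to one end of that row, and C5-O6 joins the aldehyde oxygen to the other. Across the step C1-C9 rises to a double bond, while C9-C5, C7-C1 and C4-O6 each drop to a single bond. The group that varies stands on C5, directly on an atom that gains a bond. Methyl or methoxy: nothing else differs.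

What has to be known? How high is the barrier in each member? Do both new bonds register the change, or one of them? In both members the calculation has an endo transition state in which the reacting atoms form a ring of six atoms.

Energies need a convention: unless the sentence names something else, read every energy as electronic energy at ωB97M-V/def2-TZVP on geometries from B3LYP-D3(BJ)/def2-SVP in the gas phase and every barrier as measured from the separated molecules. In the calculation, going from the methyl member to the methoxy member lowers the barrier in electronic energy above the separated molecules at ωB97M-V/def2-TZVP//B3LYP-D3(BJ)/def2-SVP in the gas phase by 3.0 kcal/mol, from 18.2 kcal/mol to 15.2 kcal/mol.

A barrier alone says nothing about where in the structure the change is felt. The group stands on C5. The bond to ask about next is C5-O6. How long is it at each saddle point? C5-O6 at the transition state of the methoxy member, 2.18 Å, is longer than that bond at the transition state of the methyl member, 2.11 Å.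

A distance still leaves open how much of the bond exists. For that, the change in bond order is the measure, and bond orders are Wiberg bond orders in the IAO basis, at B3LYP-D3(BJ)/def2-SVP. What share of its change has C5-O6 made? The share of its change in bond order that C5-O6 has made at the transition state of the methoxy member, 26%, is smaller than that at the transition state of the methyl member, 33%.

And the other new bond, at the far end of the row of carbons? The two members are about the same in the C7-C4 distance and the share of its change in bond order that C7-C4 has made, all at the transition state.

Within each member, which of the two new bonds has come further? C7-C4 is further along than C5-O6 at the transition state of the methyl member, and at the transition state of the methoxy member, C5-O6 is less advanced than C7-C4. Where on the path does each saddle point stand? The transition state is central in both members.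

A sceptic also asks where the step ends. The reaction energy in electronic energy between the separate, relaxed molecules of the two sides at ωB97M-V/def2-TZVP//B3LYP-D3(BJ)/def2-SVP in the gas phase for the methyl member, -13.0 kcal/mol, and that for the methoxy member, -12.7 kcal/mol, are about the same.

Does the barrier go along with the C5-O6 distance at the transition state?

In this pair the lower barrier in electronic energy above the separated molecules at ωB97M-V/def2-TZVP//B3LYP-D3(BJ)/def2-SVP in the gas phase goes with the longer C5-O6 distance at the transition state.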